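Start with the two bonds that have to be made and broken in `Fc1ccc(/[C:3]([CH3:1])=[CH:8]/[CH:9]=[O:7])cc1>>Fc1ccc([C:3](=[CH2:1])/[CH:8]=[CH:9]\[OH:7])cc1`: H1-O7 forms and H1-C1 breaks. As drawn, from left to right, this step is a [1,5] sigmatropic shift of hydrogen from a methyl group, cis to the carbonyl group, to the oxygen of an enone or enal, giving a dienol.

Take the left side with me, atom by atom. You see a benzene ring with a fluorine on one carbon and, para to it, the ring carbon that carries C3. C3 also holds the methyl carbon C1, and C3 is double-bonded to C8. H1 is one of the three hydrogens on C1. C8 is joined to C9, and C9 carries O7 as its carbonyl oxygen. Read along the chain and you meet C1, C3, C8, C9 and O7, with C1 at one end and O7 at the other.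

Now take the right side. The former H1 stands on O7 there, as a hydroxyl group, and C1 is a methylene end. Compare the drawn bonds along the chain with me. C1-C3 rises to a double bond, and C3-C8 drops to a single bond. C8-C9 rises to a double bond, and C9-O7 drops to a single bond. The fluorine and the benzene ring are drawn alike on both sides, so you can leave them aside for today. The drawing stops there, and for the path you need the calculation.

The level is B3LYP-D3(BJ)/def2-SVP in the gas phase, the energies are given in electronic energy and a barrier is counted from the minimum at the reactant end of the path, unless something else is named. Bond orders are Wiberg bond orders in the IAO basis and charges are IAO charges.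

Where does the transition state lie? The transition state lies at 42% of the stretch of the path in which the bonds change. Now look at H1 at that place, with its bonds to C1 and O7: at 42% of the stretch of the path in which the bonds change, the electronic energy at B3LYP-D3(BJ)/def2-SVP in the gas phase is 26.1 kcal/mol above the minimum at the reactant end of the path, with H1-O7 at 1.24 Å (bond order 0.42), H1-C1 at 1.40 Å (0.43). How far have these two bonds moved at that place? At the transition state the two forming and breaking bonds stand, on average, at 53% of their change in bond order; under 40% counts as early and over 60% as late, so it is central; the per cent of the stretch measures something else, the place on the way.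

How high does the path reach? The climb comes out as a 26.1 kcal/mol barrier in electronic energy above the minimum at the reactant end of the path at B3LYP-D3(BJ)/def2-SVP in the gas phase. Beside it stands a 27.8 kcal/mol barrier in electronic energy above the minimum at the reactant end of the path at ωB97M-V/def2-TZVP//B3LYP-D3(BJ)/def2-SVP in the gas phase.

Along the path the bonds change in one stage. How do H1-O7 and H1-C1 stand once the path has gone over the top? At 97% of the stretch of the path in which the bonds change, the electronic energy at B3LYP-D3(BJ)/def2-SVP in the gas phase is 13.6 kcal/mol above the minimum at the reactant end of the path, with H1-O7 at 0.98 Å (bond order 0.77), H1-C1 at 1.91 Å (0.07). From the point at 97% of that stretch the energy has 3.4 kcal/mol yet to fall to the minimum at the product end of the path. For the step as a whole, the calculation gives a 10.2 kcal/mol reaction energy in electronic energy between the minima at the two ends of the path at B3LYP-D3(BJ)/def2-SVP in the gas phase.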